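The forecaster thought first of a four-centre closure in which neither partner could act as plain nucleophile toward the other. What has to be known before that thought can be weighed? The structures. The reactants are `C/[CH:2]=[CH:7]/O` and `C[C:1](C)=[NH:8]`, and the product is `C[C:1]1(C)[NH:8][C@@H:2](C)[C@@H:7]1O`. C2 bears a methyl group and C7 the hydroxyl group; C1 bears two methyl groups and is double-bonded to N8. Between the reactants and the product C1-C7 forms and N8-C2 forms. C7-C2 drops to a single bond, and C1-N8 drops to a single bond. The four reacting atoms make up a ring of four atoms.

The forecaster reasoned that the polarity of the partners was mismatched for this pairing. In the forecaster's view the reactive end of the enol was C2, while the bond to be made from C1 went to C7. It reasoned that N8 had to reach the alkene carbon that would welcome it less. The forecaster concluded that a smooth transfer of charge would bring no help, and that both double bonds would have to twist as the ring closed. The forecaster thought that the methyl groups on C1 and C2 would get in the way of both new contacts. A high barrier was therefore expected. The forecaster expected both new bonds to be elongated at the transition state. It reasoned that C1-C7 would be the shorter one because C1 was the more reactive centre and the hydroxyl oxygen would lend some density to C7, though that last premise is probably mistaken, since an enol's oxygen enriches the far carbon, C2. The forecaster judged that the four atoms would be pyramidalised only in part, and that the transition state would be central.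

How far apart are the atoms at the saddle point? The calculation gives lengths of 2.11 Å for C1-C7 and 2.08 Å for N8-C2 at the transition state. What do these lengths mean in terms of bonding? A convention is needed here: bond orders are Wiberg bond orders in the IAO basis and charges are IAO charges, at B3LYP-D3(BJ)/def2-SVP on the data set's geometries. On that measure the saddle point shows a bond order of 0.34 for C1-C7 at the transition state and a bond order of 0.33 for N8-C2. The two double bonds come next, and the calculation gives a bond order of 1.18 for C7-C2 and a bond order of 1.20 for C1-N8. On how far the new bonds have come: the two forming bonds have made 35% of their change in bond order on average. How evenly do the four bonds share the change? The calculation gives a synchronicity of 0.95 at the transition state. Where does the charge sit? The calculation finds C1 with a charge of 0.30 e at the transition state and N8 with a charge of -0.64 e, beside C7 with a charge of -0.14 e and C2 with a charge of 0.09 e.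

How high is the saddle point? Here the convention has to be fixed: what follows is electronic energy at B3LYP-D3/TZVP in the gas phase wherever nothing else is named, with each barrier counted from the separate reactants, each as the data set optimised it on its own. The energies are the RGD1 data set's own, at B3LYP-D3/TZVP; the set assigned the saddle point to this reaction with a trained classifier and reports no path followed from it at a DFT level; bond orders and charges are ours, at B3LYP-D3(BJ)/def2-SVP on the data set's geometries. The calculation gives a 70.4 kcal/mol barrier in electronic energy at B3LYP-D3/TZVP in the gas phase (above the separate reactants, each as the data set optimised it on its own). What does the ring return once it is closed? The calculation gives a reaction energy in electronic energy at B3LYP-D3/TZVP in the gas phase (between the molecules of the two sides, each as the data set optimised it on its own) that comes to -4.0 kcal/mol. For the way back it gives a reverse barrier in electronic energy at B3LYP-D3/TZVP in the gas phase (above the product as the data set optimised it on its own) that comes to 74.3 kcal/mol.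

Now the verdicts, item by item. On the carbon-carbon contact: the blind forecast of 2.10 Å for C1-C7 at the transition state came out 0.01 Å too short, which counts as a hit. On the nitrogen-carbon contact: the forecast of 2.20 Å for N8-C2 came out 0.12 Å too long, which counts as a hit. On the place of the saddle point: the blind forecast that the transition state would be central does not hold: the saddle point is early. On the barrier: the blind forecast of 40.0 kcal/mol for the barrier in electronic energy at B3LYP-D3/TZVP in the gas phase (above the separate reactants, each as the data set optimised it on its own) came out 30.4 kcal/mol too low.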